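`CC[N+:5](=[CH2:2])[O-:4].N#CC[N:6]=[CH2:9]`

An ethyl group sits on the nitrogen N5 of the nitrone and a cyanomethyl group on the nitrogen N6 of the imine, in the reaction `CC[N+:5](=[CH2:2])[O-:4].N#CC[N:6]=[CH2:9]>>CC[N:5]1[CH2:2][CH2:9][N:6](CC#N)[O:4]1`. The step drawn here, read from left to right, is a 1,3-dipolar cycloaddition of a nitrone to an imine. This way round is one of two ways in which these two partners could add; calculation alone does not settle which way such partners take in an experiment. In the nitrone `[CH2:2]=[N+:5]([O-:4])CC`, N5 carries a formal positive charge and is joined by a double bond to the methylene carbon C2 and by a single bond to O4, which carries a formal negative charge. In the imine `[CH2:9]=[N:6]CC#N`, the methylene carbon C9 is joined by a double bond to N6, and the cyano group stands one methylene carbon away from N6. Two bonds form: C2-C9 joins the two methylene carbons, and O4-N6 joins the nitrone oxygen to the imine nitrogen. C2-N5 drops to a single bond, and C9-N6 drops to a single bond. The product `CC[N:5]1[CH2:2][CH2:9][N:6](CC#N)[O:4]1` carries no formal charge; its five-membered ring runs through N5, C2, C9, N6 and O4, with O4 bonded to both nitrogens. The transition state has the exo shape. All barriers rest on electronic energies from B3LYP-D3(BJ)/def2-SVP; barriers are heights above the separated molecules; the structures are the gas-phase ones throughout, and a solvent model is laid on them in single-point calculations. This step's barrier is 9.0 kcal/mol in the gas phase and 11.9 kcal/mol in a conductor-like polarizable continuum model of acetonitrile, and the shift is +2.9 kcal/mol. Across the 63 steps counted in this class, the shifts centre on a median of +3.7 kcal/mol, with eight of ten inside +2.4 kcal/mol to +4.8 kcal/mol; this step does not belong to those counted and lies within that span; most steps with a note of their own were left out of such counts, and so was this one. For a further step that belongs to this class, add 3.7 kcal/mol to the value in the gas phase, and the result estimates that step's barrier in the conductor-like model of acetonitrile, in most cases within 1.3 kcal/mol (so far does the span reach from its median); no error of a continuum model is in that margin, only the spread of the shift. Worked through for this step, 9.0 kcal/mol plus 3.7 kcal/mol equals 12.7 kcal/mol; computed in the conductor-like model of acetonitrile, the barrier is 11.9 kcal/mol, so that 0.8 kcal/mol lies between the two, inside the margin; with nothing added the gap would be 2.9 kcal/mol.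

How often such an estimate holds was counted on some computed cases of the class; for further cases it may hold less often.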